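The two reactants are `N#Cc1ccc(-[c:4]2[n:9][n:8][n:1](-c3ccccc3)[n:6]2)cc1` and `C[c:4]1[n:9][n:8][n:1](-c2ccccc2)[n:6]1`. Each has a five-membered ring of one carbon, C4, and four nitrogens: C4 is bonded to N9 and N6, N9 to N8, N8 to N1, and N1 to N6. N1 carries a phenyl group in both. C4 carries the group that varies, a 4-cyanophenyl group in one member and a methyl group in the other. C4-N9 and N1-N8 break. N8 and N9 leave as dinitrogen, while C4, N6 and N1 stay joined in the open chain of `N#Cc1ccc([C:4]#[N+:6][N-:1]c2ccccc2)cc1` or `C[C:4]#[N+:6][N-:1]c1ccccc1`. The changed group sits directly on C4, an atom that loses a bond.

What should this change do to the barrier? The forecaster pictured the aryl ring on C4 conjugating with the dipole that forms at the transition state. It reasoned that this would stabilise the transition state relative to the closed ring. The para cyano group was expected to spread the negative charge that should build on C4 as C4-N9 lengthens. The forecaster thought that a methyl group could not delocalise charge in this way. The forecaster concluded that the 4-cyanophenyl member would have the lower barrier, and it guessed the size of the gap between the two members.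

Unless something else is named, an energy here is an electronic energy at ωB97M-V/def2-TZVP on geometries from B3LYP-D3(BJ)/def2-SVP in the gas phase, and a barrier is counted from the minimum at the reactant end of the path. The blind forecast that the 4-cyanophenyl member would have the lower barrier does not hold: the barrier in electronic energy above the minimum at the reactant end of the path at ωB97M-V/def2-TZVP//B3LYP-D3(BJ)/def2-SVP in the gas phase for the 4-cyanophenyl member, 48.2 kcal/mol, is higher than that for the methyl member, 46.9 kcal/mol. From one member to the other, the barrier in electronic energy above the minimum at the reactant end of the path at ωB97M-V/def2-TZVP//B3LYP-D3(BJ)/def2-SVP in the gas phase of the methyl member lies 1.3 kcal/mol below that of the 4-cyanophenyl member. As to the size of that gap, the blind forecast of 3.0 kcal/mol for the gap by which the 4-cyanophenyl member would lie below the other, both barriers taken in electronic energy above the minimum at the reactant end of the path at ωB97M-V/def2-TZVP//B3LYP-D3(BJ)/def2-SVP in the gas phase, came out 4.3 kcal/mol too large. The calculation also holds a 38.9 kcal/mol barrier in electronic energy above the minimum at the reactant end of the path at B3LYP-D3(BJ)/def2-SVP in the gas phase for the 4-cyanophenyl member. Beside it stands a 39.3 kcal/mol barrier in electronic energy above the minimum at the reactant end of the path at B3LYP-D3(BJ)/def2-SVP in the gas phase for the methyl member.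

What do the two transition states look like at the bonds that break? The changed group stands on C4. The bond to ask about next is C4-N9. The optimised structures have C4-N9 at 1.80 Å and N1-N8 at 2.26 Å at the transition state of the 4-cyanophenyl member, beside C4-N9 at 1.78 Å and N1-N8 at 2.19 Å at the transition state of the methyl member. Bond orders are Wiberg bond orders in the IAO basis, at B3LYP-D3(BJ)/def2-SVP. The two members are about the same in the C4-N9 distance, the share of its change in bond order that C4-N9 has made and the share of its change in bond order that N1-N8 has made, all at the transition state. The transition state is late in both members.

That leaves the distance at the other breaking bond. N1-N8 involves the nitrogen that carries the phenyl group in both members. Here N1-N8 at the transition state of the 4-cyanophenyl member, 2.26 Å, is longer than that bond at the transition state of the methyl member, 2.19 Å.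

Where does the step end? Each member ends as dinitrogen and the open chain, with C4-N6 drawn as a triple bond. The reaction energy in electronic energy between the minima at the two ends of the path at ωB97M-V/def2-TZVP//B3LYP-D3(BJ)/def2-SVP in the gas phase for the methyl member, 20.6 kcal/mol, is lower than that for the 4-cyanophenyl member, 22.4 kcal/mol.

Does the N1-N8 distance at the transition state go along with the barrier in this pair?

In this pair the lower barrier in electronic energy above the minimum at the reactant end of the path at ωB97M-V/def2-TZVP//B3LYP-D3(BJ)/def2-SVP in the gas phase goes with the shorter N1-N8 distance at the transition state.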